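What is the barrier for this step, and how far does the number differ from level to level?

Start with the bonds to be made and broken in the step as drawn, `CCOC(=O)[C:7]1=[C:4](C(=O)OC)[C:5](=[O:10])[C:3](=[O:9])[O:6]1>>CCOC(=O)[C:7]([C:4](C(=O)OC)=[C:5]=[O:10])=[O:6].[C-:3]#[O+:9]`. O6-C3 and C3-C5 are the two bonds that break, and no bond has to be made between atoms that were apart. The reactant is a five-membered ring of O6, C7, C4, C5 and C3. C3 leaves that ring with its oxygen O9 as carbon monoxide, and C3-O9 rises to a triple bond. In the open chain that remains, C4-C7 drops to a single bond, while O6-C7 and C5-C4 each rise to a double bond. The ethyl ester stays on C7 and the methyl ester on C4.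

As drawn, from left to right, this step is a loss of carbon monoxide from a furan-2,3-dione to an alpha-oxoketene.

The saddle point and the minima on both sides were optimised at B3LYP-D3(BJ)/def2-SVP, and every other level here is a single point on those geometries. So two things are open. How high is the saddle point above the ring? And how much does that figure differ when the level is exchanged?

Barriers are counted from the reactant at its lowest located minimum; unless something else is named they are given in electronic energy, in the gas phase, at B3LYP-D3(BJ)/def2-SVP. For the geometry's own level, the answer is a barrier of 23.0 kcal/mol in electronic energy above the reactant at its lowest located minimum at B3LYP-D3(BJ)/def2-SVP in the gas phase. With the dispersion term left out, the step has a barrier of 23.6 kcal/mol in electronic energy above the reactant at its lowest located minimum at B3LYP/def2-SVP//B3LYP-D3(BJ)/def2-SVP in the gas phase. Turning to the other basis set, with the dispersion term back in place, the calculation has a barrier of 19.7 kcal/mol in electronic energy above the reactant at its lowest located minimum at B3LYP-D3(BJ)/def2-TZVP//B3LYP-D3(BJ)/def2-SVP in the gas phase. A second functional on that basis set brings a barrier of 23.3 kcal/mol in electronic energy above the reactant at its lowest located minimum at M06-2X/def2-TZVP//B3LYP-D3(BJ)/def2-SVP in the gas phase. A third one brings a barrier of 26.7 kcal/mol in electronic energy above the reactant at its lowest located minimum at PBE0-D3(BJ)/def2-TZVP//B3LYP-D3(BJ)/def2-SVP in the gas phase.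

Now the other end of the step: what lies between the ring and the separated alpha-oxoketene and carbon monoxide? The geometry's own level has a reaction energy of 14.4 kcal/mol in electronic energy between the separate, relaxed molecules of the two sides at B3LYP-D3(BJ)/def2-SVP in the gas phase. With the dispersion term left out, the figure is a reaction energy of 10.8 kcal/mol in electronic energy between the separate, relaxed molecules of the two sides at B3LYP/def2-SVP//B3LYP-D3(BJ)/def2-SVP in the gas phase. The other basis set brings a reaction energy of 7.9 kcal/mol in electronic energy between the separate, relaxed molecules of the two sides at B3LYP-D3(BJ)/def2-TZVP//B3LYP-D3(BJ)/def2-SVP in the gas phase. The second functional brings a reaction energy of 7.3 kcal/mol in electronic energy between the separate, relaxed molecules of the two sides at M06-2X/def2-TZVP//B3LYP-D3(BJ)/def2-SVP in the gas phase. The third one brings a reaction energy of 16.6 kcal/mol in electronic energy between the separate, relaxed molecules of the two sides at PBE0-D3(BJ)/def2-TZVP//B3LYP-D3(BJ)/def2-SVP in the gas phase.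

How large is each difference in the barrier, set against the geometry's own level? Begin with the dispersion term: at B3LYP-D3(BJ)/def2-SVP, in electronic energy, the D3(BJ) dispersion term moves the barrier, counted from the reactant at its lowest located minimum, by 0.6 kcal/mol, which counts as about the same. For the basis set, in electronic energy in the gas phase, the change from B3LYP-D3(BJ)/def2-SVP to B3LYP-D3(BJ)/def2-TZVP//B3LYP-D3(BJ)/def2-SVP lowers the barrier, counted from the reactant at its lowest located minimum, by 3.4 kcal/mol. Turning to the second functional, in electronic energy in the gas phase, the change from B3LYP-D3(BJ)/def2-SVP to M06-2X/def2-TZVP//B3LYP-D3(BJ)/def2-SVP moves the barrier, counted from the reactant at its lowest located minimum, by 0.2 kcal/mol, which counts as about the same. And for the third one, in electronic energy in the gas phase, the change from B3LYP-D3(BJ)/def2-SVP to PBE0-D3(BJ)/def2-TZVP//B3LYP-D3(BJ)/def2-SVP raises the barrier, counted from the reactant at its lowest located minimum, by 3.7 kcal/mol.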